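`CC(=O)[N-:5]/[N+:7](C)=[N:1]/C(F)F.Br[C:4]#[CH:8]>>CC(=O)[N:5]1[N:7](C)[N:1](C(F)F)[C:4](Br)=[CH:8]1`

`CC(=O)[N-:5]/[N+:7](C)=[N:1]/C(F)F.C[C:4]#[CH:8]>>CC(=O)[N:5]1[N:7](C)[N:1](C(F)F)[C:4](C)=[CH:8]1`

The two reactions drawn here belong to one class: read from left to right, each is a 1,3-dipolar cycloaddition of an azimine to an alkyne.

The single change between the two structures is the group on C4: the bromo member carries a bromine atom there, the methyl member a methyl group. C4 is one of the two carbons of a terminal alkyne, and its neighbour C8 bears hydrogen. The changed group thus stands directly on a reacting atom, one that gains a bond. The azimine is the same in both members, an open chain of three nitrogens. N5, the end with the formal negative charge, bears an acetyl group; the central N7, with the formal positive charge, bears a methyl group; N1, doubly bonded to N7, bears a difluoromethyl group. In both reactions two bonds form, N1-C4 and N5-C8, and none breaks. In the same step, N1-N7 drops to a single bond and the triple bond C4-C8 drops to a double bond. Each product is a neutral five-membered ring of three nitrogens and two carbons, running N5, N7, N1, C4, C8. It keeps all three groups on its nitrogens, and the bromine atom or the methyl group stays on C4, next to N1.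

At 1.0 kcal/mol or less a gap counts as too close to call; both kinds of energy are computed on one set of geometries, optimised at B3LYP-D3(BJ)/def2-SVP, with the harmonic frequencies from there; the barriers are given at B3LYP-D3(BJ)/def2-SVP, in the gas phase, all of them; either member's barrier starts from the separated molecules; a free energy here means 298.15 K and an ideal gas at 1 atm for every molecule; at the saddle point the two molecules move as one: of two molecules' translation and rotation only one molecule's is left, and the free energy counts that loss where the electronic energy does not.

The barriers in electronic energy are 7.5 kcal/mol for the bromo member and 8.1 kcal/mol for the methyl member; with 0.6 kcal/mol between the two, the barriers are too close to call.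

In free energy the calculation gives 20.2 kcal/mol for the bromo member and 21.9 kcal/mol for the methyl member: the bromo member has the lower barrier, by 1.7 kcal/mol.

From electronic energy to free energy the bromo member's barrier moves by +12.7 kcal/mol and the methyl member's by +13.8 kcal/mol; the gap, the methyl member's barrier less the bromo member's, goes from +0.6 kcal/mol to +1.7 kcal/mol: a move of 1.1 kcal/mol.

Over 546 counted pairs, made of 368 reactions of this class, the median size of a barrier's move is 13.2 kcal/mol, that of a gap's move 0.5 kcal/mol; 1.0 kcal/mol or less is the move of eight gaps in ten; the order that is called in electronic energy, in 364 pairs, stands in free energy in 324, is turned round in 1 and is too close to call in 39; this pair is one of those counted.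

With a further pair of the class in view, the gap in electronic energy carries over to free energy as it is, within 1.0 kcal/mol in eight cases of ten; against a gap's 0.5 kcal/mol, a barrier's own median move is 13.2 kcal/mol: twice as much or more; these numbers leave aside how near the harmonic treatment comes to the truth.

Here the gap moves by 1.1 kcal/mol, which is beyond the allowance of 1.0 kcal/mol; and an order that cannot be called in electronic energy is called in free energy: the lower barrier is the bromo member's.

How often such an estimate holds was counted on some computed cases of the class; for further cases it may hold less often.

On the same geometries the more reliable ωB97M-V/def2-TZVP gives electronic barriers of 14.0 kcal/mol for the bromo member and 15.1 kcal/mol for the methyl member.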